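`Br[C:4]([CH:6]=[CH2:3])=[CH2:2].O=C[C:7](Br)=[CH2:5]`

Bromine sits on C4 of the diene `Br[C:4]([CH:6]=[CH2:3])=[CH2:2]`, an inner carbon of the chain C2, C4, C6, C3. Its neighbour C6, the other inner carbon, bears one hydrogen, and the two ends of the chain, C2 and C3, are unsubstituted methylene carbons. The alkene `O=C[C:7](Br)=[CH2:5]` has two groups on one carbon: C7 holds both a bromine and a formyl group, and C5, at the other end of its double bond, is a methylene carbon. Each reacting end of the diene lies next to an inner carbon, and only C2 has the bromine-bearing carbon as its neighbour. C3-C7 forms between one end of the diene and the substituted alkene carbon, and C2-C5 forms between the other end of the diene and the methylene carbon. C3-C6 drops to a single bond, C4-C2 drops to a single bond, C7-C5 drops to a single bond, and C6-C4 rises to a double bond. The path taken is the endo one, with the formyl group as reference. The product `O=C[C@:7]1(Br)[CH2:3][CH:6]=[C:4](Br)[CH2:2][CH2:5]1` has a new six-membered ring, and C7 now bears bromine, the formyl group and two ring carbons. Of this reaction's class 42 reactions are computed by us and summarised on a card (the numbers of one class's reactions, counted together); each is, as drawn, a Diels-Alder reaction; they all pair a 2-substituted open-chain diene with a 1,1-disubstituted alkene; where a reaction has more than one path, the card counts the one that puts the dienophile's carbonyl, cyano or nitro group endo (under the diene, towards its two inner carbons) and places the carbon that bears it 1,4 to the diene's substituted carbon on the new ring. Energies are electronic energies at ωB97M-V/def2-TZVP//B3LYP-D3(BJ)/def2-SVP in the gas phase; a barrier counts from the separated molecules. The card's barriers: median 16.1 kcal/mol; eight in ten from 12.9 kcal/mol to 18.7 kcal/mol. How far the median of the others carries as an estimate, the members show: left out in turn and given it, they are missed by 1.8 kcal/mol on the mean; for 60% of them it lies within two kcal/mol. Estimated from the other members alone, this reaction's barrier is 16.2 kcal/mol. Computed for this reaction itself, the barrier is 15.5 kcal/mol. This reaction's barrier falls inside the span of eight of ten of the card's barriers. The estimate stands 0.7 kcal/mol too high, which is smaller than the 1.8 kcal/mol that the card errs by on the mean. At the saddle point, the card has C3-C7 between 2.52 Å and 2.87 Å in eight of ten reactions and estimates 2.69 Å; calculated: 2.76 Å; the card has C2-C5 between 1.97 Å and 2.08 Å in eight of ten reactions and estimates 2.02 Å; calculated: 2.01 Å. C3-C7 is the longer of the two forming bonds in the card's estimate and in the calculation alike.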